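`C[SiH2:8][CH2:1]/[CH:4]=[CH:6]/c1ccc(F)cc1>>C[SiH2:8][C@H:6](c1ccc(F)cc1)[CH:4]=[CH2:1]`

`CC(C)(C)/[CH:6]=[CH:4]/[CH2:1][SiH2:8]C>>CC(C)(C)[C@@H:6]([SiH2:8]C)[CH:4]=[CH2:1]`

The two reactions shown share their class: either one, taken from left to right as drawn, is a 1,3-silyl shift of an allylsilane.

Both reactions have the same four reacting atoms: a silicon, Si8, that carries a methyl group, and a chain of three carbons, C1, C4 and C6. On the left-hand side of the 4-fluorophenyl member and of the tert-butyl member alike stands an allylsilane: Si8 is bonded to the methylene end C1, and the double bond joins C4 and C6. On the right-hand side stands its isomer, in which Si8 is bonded to C6 and C1 is the terminal carbon of the alkene. The right-hand side has the Si8-C6 bond, which is absent on the left-hand side, and the Si8-C1 bond is lost. C4-C6 drops to a single bond and C1-C4 rises to a double bond. C6 is a stereocentre on the right-hand side only. The one group changed is the group on C6: a 4-fluorophenyl ring in the 4-fluorophenyl member, a tert-butyl group in the tert-butyl member. On both sides this group sits directly on C6, an atom whose bonds change: on the left-hand side as a substituent of the double bond, on the right-hand side beside Si8. C4 and C6 separate it from C1.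

Either member's reaction energy is a difference between the reactant and the product, each at its lowest located minimum: right-hand side less left-hand side; lower means more negative or less positive, and a lower member is named only where the two differ by more than 1.0 kcal/mol; reactants and products keep their gas-phase structures, and the solvent model is applied to these in a single-point calculation; only the medium changes; the reaction energies stay electronic and at B3LYP-D3(BJ)/def2-SVP.

In the gas phase the reaction energy of the 4-fluorophenyl member is 6.2 kcal/mol and that of the tert-butyl member 4.4 kcal/mol; the tert-butyl member's reaction energy is the lower of the two, by 1.8 kcal/mol.

Taken in a conductor-like polarizable continuum model of toluene, the reaction energy is 6.1 kcal/mol in the 4-fluorophenyl member's case and 4.3 kcal/mol in the tert-butyl member's: a difference of 1.8 kcal/mol, and the tert-butyl member lies lower.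

The difference, the tert-butyl member's reaction energy less the 4-fluorophenyl member's, is what a formal exchange would cost or give: the tert-butyl member's reaction forwards together with the 4-fluorophenyl member's backwards.

The 4-fluorophenyl member's reaction energy shifts by -0.1 kcal/mol between the gas phase and the conductor-like model of toluene; the tert-butyl member's shifts by -0.1 kcal/mol; the difference is -1.8 kcal/mol both times: unchanged to the tenth.

Within the class (241 counted pairs from 183 reactions), the median sizes are 0.1 kcal/mol for the shift of a reaction energy and 0.1 kcal/mol for the change of a difference; in eight pairs out of ten the change stays at 0.3 kcal/mol or less; for the 133 pairs that can be ranked in the gas phase, the ranking in the conductor-like model of toluene is the same in 127, reversed in none and too close to call in 6; this pair is part of that count.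

On a further pair from this class, the difference in the gas phase is kept as the estimate in the conductor-like model of toluene, with 0.3 kcal/mol either way covering eight cases out of ten; in 127 of the 133 ranked pairs the lower member stays the same; for a single reaction energy the median shift, 0.1 kcal/mol, is not above the 0.1 kcal/mol by which a difference changes; the 0.3 kcal/mol reflects how the differences scatter, not how accurate the continuum model is.

In this pair the difference is the same to the tenth at both settings, within the rule's 0.3 kcal/mol; in the gas phase as in the conductor-like model of toluene, the lower reaction energy belongs to the tert-butyl member.

How often such an estimate holds was counted on some computed cases of the class; for further cases it may hold less often.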